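`CO[C:5](C)=[C:3]=O.Fc1cc(F)cc([CH:1]=[O:7])c1>>CO[C@:5]1(C)[C:3](=O)[O:7][C@H:1]1c1cc(F)cc(F)c1`

`CO[C:5](C)=[C:3]=O.FC(F)[CH:1]=[O:7]>>CO[C@@:5]1(C)[C:3](=O)[O:7][C@@H:1]1C(F)F`

Read from left to right, both reactions drawn here are of one class: each is a [2+2] cycloaddition of a ketene with a carbonyl compound to a beta-lactone.

The single change between the two structures is the group on C1, the aldehyde carbon: a 3,5-difluorophenyl ring in the 3,5-difluorophenyl member, a difluoromethyl group in the difluoromethyl member. C1 is an atom that gains a bond, and the group is bonded directly to it. In the 3,5-difluorophenyl member the two fluorine atoms lie on ring carbons meta to the carbon bonded to C1; in the difluoromethyl member both lie on the carbon bonded to C1. Apart from this group, C1 carries one hydrogen and is double-bonded to O7. The other partner is the same ketene in both members, `CO[C:5](C)=[C:3]=O`: C5 carries a methoxy group and a methyl group and is double-bonded to C3, and C3 is double-bonded to its oxygen. In both members two bonds form, C5-C1 and C3-O7. C5-C3 drops to a single bond, and C1-O7 drops to a single bond. Every atom of the two partners stays in the product. The product of each member is a four-membered lactone ring of three carbons and one oxygen. This ring runs from C1 to C5 to C3 to O7 and back to C1. C3 holds its carbonyl oxygen outside the ring, C5 holds the methoxy and methyl groups, and C1 holds its hydrogen and the changed group. The products are `CO[C@]1(C)C(=O)O[C@H]1c1cc(F)cc(F)c1` for the 3,5-difluorophenyl member and `CO[C@@]1(C)C(=O)O[C@@H]1C(F)F` for the difluoromethyl member.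

Which barrier is the lower is said only for gaps over 1.0 kcal/mol; both kinds of energy rest on the geometries computed at B3LYP-D3(BJ)/def2-SVP, and the harmonic frequencies are computed there too; for either member a barrier is the height above the separated molecules; the level and the medium stay the same throughout: B3LYP-D3(BJ)/def2-SVP, in the gas phase; for the free energies every molecule counts as an ideal gas at 1 atm and 298.15 K; at the saddle point the two molecules move as one: of two molecules' translation and rotation only one molecule's is left, and the free energy counts that loss where the electronic energy does not.

The 3,5-difluorophenyl member's barrier stands at 8.7 kcal/mol and the difluoromethyl member's at 8.7 kcal/mol in electronic energy: the two are the same to the tenth, too close to call.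

The barriers in free energy are 22.9 kcal/mol for the 3,5-difluorophenyl member and 24.1 kcal/mol for the difluoromethyl member, a gap of 1.2 kcal/mol with the 3,5-difluorophenyl member as the lower.

Between electronic energy and free energy the two barriers move by +14.2 kcal/mol (the 3,5-difluorophenyl member) and +15.4 kcal/mol (the difluoromethyl member); the gap, the difluoromethyl member's barrier less the 3,5-difluorophenyl member's, goes from 0.0 kcal/mol to +1.2 kcal/mol: a move of 1.2 kcal/mol.

Among 461 counted pairs that 357 reactions of the class form, barriers move by 14.1 kcal/mol in the median, gaps by 0.3 kcal/mol, each taken without its sign; in eight of ten pairs the gap moves by 0.8 kcal/mol at most; of the 338 pairs whose gap is called in electronic energy, the order is kept in free energy by 325, turned round by none and too close to call for 13; this pair is one of those counted.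

Turning to a further pair of the class, the gap in electronic energy stands for the gap in free energy, give or take 0.8 kcal/mol in eight cases of ten; a barrier by itself moves by 14.1 kcal/mol in the median, at least twice as far as a gap (0.3 kcal/mol); these numbers are on the change of the kind of energy alone, not on how true the harmonic treatment is.

With 1.2 kcal/mol, the move of this pair's gap lies beyond the 0.8 kcal/mol that eight of ten keep; and an order that cannot be called in electronic energy is called in free energy: the lower barrier is the 3,5-difluorophenyl member's.

How often such an estimate holds was counted on some computed cases of the class; for further cases it may hold less often.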